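The forecaster had the drawn structures, the list of bonds that change, the level and the medium in front of it. It had no energy, no distance and no bond order from the calculation. The step is drawn as `CC(C)(C)O[C:2]1=[C:1](C(F)(F)F)[CH2:3][S:7](=O)(=O)[CH2:8]1>>CC(C)(C)O[C:2]([C:1](C(F)(F)F)=[CH2:3])=[CH2:8].O=[S:7]=O`. The step drawn here, read from left to right, is a cheletropic loss of sulfur dioxide from a 3-sulfolene to a diene.

The drawing itself offers a good deal. The ring on the left holds five atoms: S7, C3, C1, C2 and C8. S7 carries two oxygens and is bonded to the two methylene carbons C3 and C8. The ring double bond joins C1 and C2. C1 bears the trifluoromethyl group, and C2 bears the tert-butoxy group through its oxygen. On the right of the arrow the ring is gone. C3-S7 and C8-S7 are both broken, sulfur dioxide stands free, and C3 and C8 are the terminal methylene carbons of the diene. C3-C1 and C2-C8 rise to double bonds, and C1-C2 drops to a single bond.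

From this, a forecast has to reach a barrier, the two carbon-sulfur distances at the transition state, and the place of the transition state on the path. The forecaster reasoned that two strong carbon-sulfur bonds must be stretched before any payback from the conjugation of the diene could arrive. It reasoned that the tert-butoxy group on C2 and the trifluoromethyl group on C1 would act as a push-pull pair. Such a pair should stabilise the partly delocalised transition state, and the forecaster concluded that this would lower the barrier a little.

The forecaster expected the two breaking bonds to stretch unequally. Sulfur should depart carrying electron density, so the carbon better able to bear positive character should loosen more readily. The forecaster reasoned, mistakenly, that the oxygen lone pair on the substituent of C2 could feed an incipient cation at C8; conjugation through the ring double bond lets it feed one at C3 instead. C3 next to the trifluoromethyl-bearing C1 was thought to loosen less. The forecaster concluded that C8-S7 would be the more stretched bond at the transition state and that C3-S7 would be the shorter one. Both should stand clear of their reactant lengths and still short of separation, so the forecaster judged the transition state central.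

The calculation can now be taken one item at a time, geometry before energy. It characterises the saddle point by a single imaginary frequency of 284i cm-1. Take C3-S7. The path opens with a C3-S7 distance of 1.84 Å at the reactant end of the path, and from there it reaches a C3-S7 distance of 2.42 Å at the transition state. The forecast of 2.30 Å for C3-S7 was 0.12 Å too short, which counts as a hit.

C8-S7 is the other side of the ring. Its path starts from a C8-S7 distance of 1.83 Å at the reactant end of the path and arrives at a C8-S7 distance of 2.10 Å at the transition state. On this distance, the forecast of 2.50 Å for C8-S7 was 0.40 Å too long. Set side by side, C8-S7 at the transition state, 2.10 Å, is shorter than C3-S7, 2.42 Å. The forecast that C8-S7 would be the more stretched bond does not hold.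

Bond orders come next. Bond orders are Wiberg bond orders in the IAO basis and charges are IAO charges, at B3LYP-D3(BJ)/def2-SVP. The two bonds to sulfur carry a C3-S7 bond order of 0.30 at the transition state and a C8-S7 bond order of 0.49. Within the carbon frame the same structure has a C3-C1 bond order of 1.42, a C2-C8 bond order of 1.22 and a C1-C2 bond order of 1.34.

How far has each breaking bond come? C3-S7 has made 60% of its change in bond order, and C8-S7 has made 37% of its change in bond order. At the transition state, C3-S7 is further along than C8-S7. The imaginary mode divides the motion in its own terms: C3-S7 makes up 62% of the stretching of the two breaking bonds in the imaginary mode, and C8-S7 makes up 38% of the stretching of the two breaking bonds in the imaginary mode. On average the two breaking bonds stand at 49% of their change in bond order at the transition state. The blind forecast that the transition state would be central holds: this is a central transition state. On the course of the path, along the path the bonds change in one stage.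

That leaves the energy. What follows is free energy (low modes after Grimme, 1 atm) at ωB97M-V/def2-TZVP on geometries from B3LYP-D3(BJ)/def2-SVP in the gas phase wherever nothing else is named, with each barrier counted from the minimum at the reactant end of the path. The overall step comes with a reaction energy of 7.7 kcal/mol in free energy (low modes after Grimme, 1 atm) between the minima at the two ends of the path at ωB97M-V/def2-TZVP//B3LYP-D3(BJ)/def2-SVP in the gas phase. Two questions remain open before the barrier itself, and the medium is the one to take up now. Going from the gas phase to the SMD (solvation model based on density) continuum model of acetonitrile at B3LYP-D3(BJ)/def2-SVP, in electronic energy, moves the barrier, counted from the reactant at its lowest located minimum, by 0.5 kcal/mol, which counts as about the same. Going from the gas phase to the SMD (solvation model based on density) continuum model of toluene at B3LYP-D3(BJ)/def2-SVP, in electronic energy, moves the barrier, counted from the reactant at its lowest located minimum, by 0.4 kcal/mol, which counts as about the same. The choice of method is the other question. Keeping the structures of the saddle point and of the minima on both sides as B3LYP-D3(BJ)/def2-SVP gave them, the barrier in free energy (low modes after Grimme, 1 atm) above the minimum at the reactant end of the path in the gas phase is 17.7 kcal/mol at B3LYP-D3(BJ)/def2-SVP, 30.0 kcal/mol at PBE0-D3(BJ)/def2-TZVP, 27.2 kcal/mol at ωB97X-D/6-311+G(d,p), 31.8 kcal/mol at ωB97X-D/def2-TZVP and 31.8 kcal/mol at ωB97M-V/def2-TZVP. The blind forecast of 29.0 kcal/mol for the barrier in free energy (low modes after Grimme, 1 atm) above the minimum at the reactant end of the path at ωB97M-V/def2-TZVP//B3LYP-D3(BJ)/def2-SVP in the gas phase was 2.8 kcal/mol too low.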